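`F/[CH:2]=[CH:6]/[CH:7]=[CH2:3].O=C/[CH:5]=[CH:8]/c1ccco1`

Notes to self on the fluorodiene plus furyl enal cycloaddition. Bonds to make: C3-C8 forms and C2-C5 forms. Nothing in the drawn structures breaks outright. C7-C6 rises to a double bond, while C3-C7, C6-C2 and C8-C5 each go down to a single bond.

The whole step is `F/[CH:2]=[CH:6]/[CH:7]=[CH2:3].O=C/[CH:5]=[CH:8]/c1ccco1>>O=C[C@H:5]1[C@@H:2](F)[CH:6]=[CH:7][CH2:3][C@@H:8]1c1ccco1`. The diene is `F/[CH:2]=[CH:6]/[CH:7]=[CH2:3]`, with the fluorine on C2 and a plain methylene end at C3. The other reactant is `O=C/[CH:5]=[CH:8]/c1ccco1`, where C5 carries the aldehyde group and C8 carries the furan ring. In the product `O=C[C@@H:5]1[C@@H:8](c2ccco2)[CH2:3][CH:7]=[CH:6][C@@H:2]1F` the fluorine-bearing carbon C2 is joined to the aldehyde-bearing carbon C5, and the methylene carbon C3 is joined to the furyl-bearing carbon C8. At the saddle point the reacting atoms form a ring of six atoms, the arrangement is endo, and the diene is s-cis. Geometries and frequencies come from B3LYP-D3(BJ)/def2-SVP in the gas phase; every other level here is a single point on those optimised structures.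

Questions to keep in mind. How high is the barrier at the level of the geometries? What does the dispersion term do to it? What does a different level give for the barrier and for the reaction energy?

Convention before any energy: barriers are counted from the separated molecules; unless something else is named they are given in electronic energy, in the gas phase, at B3LYP-D3(BJ)/def2-SVP.

For the saddle point the calculation gives a 12.3 kcal/mol barrier in electronic energy above the separated molecules at B3LYP-D3(BJ)/def2-SVP in the gas phase. The product side comes with a reaction energy of -36.6 kcal/mol in electronic energy between the separate, relaxed molecules of the two sides at B3LYP-D3(BJ)/def2-SVP in the gas phase.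

Next, the level of the same name with the dispersion term left off. The single points yield a 23.7 kcal/mol barrier in electronic energy above the separated molecules at B3LYP/def2-SVP//B3LYP-D3(BJ)/def2-SVP in the gas phase. On the dispersion term itself: at B3LYP-D3(BJ)/def2-SVP, in electronic energy, the D3(BJ) dispersion term lowers the barrier, counted from the separated molecules, by 11.3 kcal/mol. The energy of the step is then a reaction energy of -26.0 kcal/mol in electronic energy between the separate, relaxed molecules of the two sides at B3LYP/def2-SVP//B3LYP-D3(BJ)/def2-SVP in the gas phase.

Then the remaining level. The reaction comes out with a reaction energy of -46.5 kcal/mol in electronic energy between the separate, relaxed molecules of the two sides at ωB97X-D/def2-SVP//B3LYP-D3(BJ)/def2-SVP in the gas phase. For the saddle point I have a 15.2 kcal/mol barrier in electronic energy above the separated molecules at ωB97X-D/def2-SVP//B3LYP-D3(BJ)/def2-SVP in the gas phase. As for the shift, set against B3LYP-D3(BJ)/def2-SVP, ωB97X-D/def2-SVP//B3LYP-D3(BJ)/def2-SVP raises the barrier, counted from the separated molecules, by 2.9 kcal/mol, both in electronic energy in the gas phase.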